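I begin with the drawing: `[RhH2+:3]<-1<-2(<-[OH:5]C)(<-[P:8](c3ccccc3[P:2]1(C)C)(C)C)<-[CH:4]([C@@H]1OC(c3ccc(cc3)-c3ccccc3)=N[C@H]1SC(C)=[O:6])=[CH2:7]2>>[RhH+:3]<-1([C@@H:4]([C@@H]2OC(=N[C@H]2SC(=[O:6])C)c2ccc(cc2)-c2ccccc2)[CH3:7])(<-[OH:5]C)<-[P:8](C)(c2ccccc2[P:2]1(C)C)C`. I enter at the outer phenyl ring of the biphenyl tail and walk inward to the oxazoline ring. On the ring carbon beside nitrogen hangs a thioacetate, and O6 is its carbonyl oxygen. On the ring carbon beside oxygen sits a vinyl group, C4-C7, and I follow it onto Rh3. Arrows mark atoms through which ligands lend electrons to the metal, and neighbouring carbons with arrows are held side-on as one unit. The source of both energies and geometries is OrbMol v2, which is a neural network potential. In the starting complex Rh3 bears bis(dimethylphosphino)benzene and methanol. Besides H3, another hydrogen sits on Rh3. The system carries one positive charge in all, and no counterion was included. Now I name the event. The step is a hydride shift from a cationic rhodium dihydride to the end carbon of a bound alkene. C7-H3 forms while Rh3-H3 and Rh3-C7 turn into an agostic contact. The drawing leaves it out, but at the end H3 and C7 are still held by Rh3, an agostic contact.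

How does the alkene lie against H3? At the start the alkene is already lined up with the bond from Rh3 to H3. Does the methanol hydrogen H5 reach O6? The distance H5···O6 is 2.0 Å at the start, 2.9 Å in the transition structure and 3.0 Å at the end. How does the metal let go of H3 and C7? At the start Rh3-H3 is 1.58 Å, at the transition state 1.62 Å, at the end 1.86 Å. Rh3-C7 is 2.26 Å at the start, 2.24 Å at the saddle and 2.33 Å at the end. How far does H3 get onto C7? At the end C7-H3 reads 1.18 Å. No length is given for C7-H3 in the transition structure, where the method is less certain. What happens to the alkene carbons? C4-C7 runs from 1.38 Å through 1.42 Å at the transition state to 1.50 Å. Rh3-C4 passes from 2.16 Å at the saddle point to 2.06 Å at the end. The angle C4-Rh3-H3 reads about 85° at the transition state, against about 105° at the start and 70° at the end. What do the phosphorus atoms do? At the transition state Rh3-P2 stands at 2.31 Å; it is 2.36 Å at the start and 2.22 Å at the end. Rh3-P8 runs from 2.25 Å at the start to 2.29 Å at the saddle and to 2.34 Å at the end.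

Now I turn to the energies. OrbMol v2 approximates ωB97M-V/def2-TZVPD, and a small network trained at that level on similar steps corrected the electronic energies. Zero-point energy is missing from the electronic energies, while a hydrogen moves in this step. The zero is the starting minimum, in gas-phase electronic energy. The hydrogen crosses a 4.0 kcal/mol barrier. The path was traced from one initial conformer. Forms with the ligands rearranged were not computed. Counted from the start, the final form is 1.8 kcal/mol lower. I also note a return barrier of 5.8 kcal/mol.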